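`[CH2:5]=[CH:4][CH:1]=[CH2:3].CC(=O)OC[CH:8]=[O:6]>>CC(=O)OC[C@@H:8]1[CH2:5][CH:4]=[CH:1][CH2:3][O:6]1`

`O=[N+]([O-])/[CH:3]=[CH:1]/[CH:4]=[CH2:5].CC(=O)OC[CH:8]=[O:6]>>CC(=O)OC[C@H:8]1[CH2:5][CH:4]=[CH:1][C@@H:3]([N+](=O)[O-])[O:6]1`

The pair shown is made of two reactions of a single class: each time, from left to right as drawn, a hetero-Diels-Alder reaction of a diene with a heterodienophile.

Both reactions start from the same aldehyde, its carbonyl carbon C8 bonded to O6 and carrying the acetoxymethyl group. In the hydrogen member, the aldehyde stands on the left-hand side beside butadiene, a chain of four carbons running C5, C4, C1, C3, with double bonds at C5-C4 and C1-C3. In the nitro member, that diene carries a nitro group in place of a hydrogen on C3. On the right-hand side, each member has one molecule, with a six-membered ring made of C8, C5, C4, C1, C3 and O6. Two bonds are new in that ring: C5-C8 forms and C3-O6 forms. The double bond C8-O6 drops to a single bond, and C5-C4 and C1-C3 each drop to a single bond. C4-C1 rises to a double bond. The changed group sits on an atom whose bonds change: on the left-hand side, C3 is a double-bonded end of the diene, and on the right-hand side, C3 is the ring carbon bonded to O6.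

What is compared throughout is the electronic reaction energy in the gas phase; the same structures, those optimised at B3LYP-D3(BJ)/def2-SVP, are used at both levels; a reaction energy is, for both members, the difference between the separate, relaxed molecules of the two sides, left-hand side subtracted from right-hand side; lower means further towards the negative; at 1.0 kcal/mol or less apart, two reaction energies are too close to call.

At B3LYP-D3(BJ)/def2-SVP, -28.8 kcal/mol is computed as the reaction energy of the hydrogen member, -31.7 kcal/mol as that of the nitro member: a difference of 2.9 kcal/mol, and the nitro member lies lower.

The reaction energies at ωB97M-V/def2-TZVP are -27.8 kcal/mol (the hydrogen member) and -30.8 kcal/mol (the nitro member): the nitro member is lower in reaction energy by 3.0 kcal/mol.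

The nitro member's reaction energy less the hydrogen member's equals the energy of an exchange on paper, in which the nitro member's reaction runs forwards and the hydrogen member's backwards.

The shifts from B3LYP-D3(BJ)/def2-SVP to ωB97M-V/def2-TZVP are +1.0 kcal/mol (the hydrogen member) and +0.9 kcal/mol (the nitro member): the difference goes from -2.9 kcal/mol to -3.0 kcal/mol, a change of 0.1 kcal/mol.

Within the class (1,499 counted pairs from 1,358 reactions), the median shift of a reaction energy is 1.3 kcal/mol in size, the median change of a difference 0.5 kcal/mol; eight in ten differences change by 1.3 kcal/mol or less; for the 1,075 pairs that can be ranked at B3LYP-D3(BJ)/def2-SVP, the ranking at ωB97M-V/def2-TZVP is the same in 960, reversed in 2 and too close to call in 113; this pair is one of the pairs counted for the class.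

Given a further pair from this class, estimate the difference at ωB97M-V/def2-TZVP by the one at B3LYP-D3(BJ)/def2-SVP; eight times out of ten the two lie within 1.3 kcal/mol; the lower member stays the lower in 960 of 1,075 pairs that can be ranked; single reaction energies are shifted at least twice as much, 1.3 kcal/mol against 0.5 kcal/mol in the median; the 1.3 kcal/mol reflects how the differences scatter, not how accurate either level is.

This pair: a change of 0.1 kcal/mol in the difference, within the 1.3 kcal/mol that covers eight pairs in ten; and the nitro member keeps the lower reaction energy from B3LYP-D3(BJ)/def2-SVP to ωB97M-V/def2-TZVP.

How often such an estimate holds was counted on some computed cases of the class; for further cases it may hold less often.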